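How far along its path does the saddle point of this step lie, and how does that compare with other steps of its kind?

Let us begin at the reactant end of the path, before any bond has started to change, and read the reaction as drawn: `C[C:7]1=[CH:8][C@@H:1](C2OCCO2)[O:9]1>>C[C:7](/[CH:8]=[CH:1]/C1OCCO1)=[O:9]`.

As drawn, from left to right, this step is a four-electron ring opening of a 2H-oxete.

Take the left side slowly, atom by atom. The molecule holds a ring of four atoms. Walking round that ring, we go from C7 across the double bond to C8, along a single bond to C1, on to O9 by another single bond, and back to C7 by a single bond as well.

Now look at what each of those atoms carries. C7 bears a methyl group. C8 bears one hydrogen. C1 bears one hydrogen and a dioxolane ring, joined through the carbon that stands between the two oxygens of that ring. The dioxolane ring is a ring of five atoms, two of them oxygens. O9 carries nothing beyond its two bonds in the ring of the reactant. The drawing also marks C1 as a stereocentre.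

On the right stands an open chain. Reading along it, we meet the methyl group on C7, then C7 doubly bonded to O9, then a single bond to C8, then a double bond from C8 to C1, and the dioxolane ring on C1. So the product is a methyl ketone with a carbon-carbon double bond right next to its carbonyl group, and C1 is a stereocentre no longer.

Compare the two sides bond by bond. O9-C1 breaks, and that is what opens the ring. O9-C7 rises to a double bond, which turns O9 into the carbonyl oxygen. C8-C1 rises to a double bond. C7-C8 drops to a single bond. The methyl group on C7, the hydrogens on C8 and C1 and the dioxolane ring all stay where they are. The path leads from the ring to the chain through one saddle point.

Counted from the minimum at the reactant end of the path, the energies are electronic, at B3LYP-D3(BJ)/def2-SVP in the gas phase; how far a bond has come is measured by the share made of its change in Wiberg bond order from end to end of the path. This step's barrier is 25.8 kcal/mol and its reaction energy -25.9 kcal/mol. The saddle point in numbers: O9-C1 1.99 Å (bond order 0.52). The breaking bond has come 47% of its way at the saddle point; the 209 steps of its class computed alike show a median of 48%, eight of ten between 45% and 57%: this step lies inside that span. Halved at the median of their reaction energies, -27.6 kcal/mol, these steps show a median of 48% at the saddle points of the more downhill half and of 50% in the other half: 2 points apart, the more downhill half the less far along, but step by step the tie is weak (a correlation of +0.23 between reaction energy and progress; under +0.50): in this class the two halves do not part clearly; this step is of the less downhill half. Its class beside two others computed alike, in the order of their median reaction energies; each gives that median and the median of how far the bonds have come at the saddle points: a 1,3-dipolar cycloaddition of an azomethine imine to an alkene, 120 steps: -37.5 kcal/mol, 31%; this step's class, 209 steps: -27.6 kcal/mol, 48%; a 1,3-shift of a silyl group from nitrogen to oxygen, 46 steps: +9.2 kcal/mol, 51%. On a next step of this step's class allow for 9 points to either side of the class's median: eight of ten or more of its steps lie within that.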